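`O=[N+]([O-])c1cccc([C:1]2=[C:2](C(F)(F)F)[CH2:3][C:7](=[O:6])[CH2:5]2)c1>>[O+:6]#[C-:7].O=[N+]([O-])c1cccc([C:1](=[CH2:5])[C:2](C(F)(F)F)=[CH2:3])c1`

`FC(F)(F)[C:2]1=[C:1](Br)[CH2:5][C:7](=[O:6])[CH2:3]1>>[O+:6]#[C-:7].FC(F)(F)[C:2]([C:1](Br)=[CH2:5])=[CH2:3]`

The two reactions shown share their class: either one, taken from left to right as drawn, is a cheletropic loss of carbon monoxide from a cyclic ketone to a diene.

One group separates the two starting ketones: C1 carries a 3-nitrophenyl ring in the 3-nitrophenyl member and a bromine atom in the bromo member. On the left-hand side of each reaction stands a single molecule, a five-membered ring ketone with one double bond in the ring. On the right-hand side stand two molecules, carbon monoxide and an open-chain diene. The carbon monoxide is made up of C7 and O6, the carbonyl carbon and oxygen of the ketone. The diene is made up of the other four ring atoms, joined in the order C5, C1, C2, C3.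

The changes are the same in both members. C5-C7 and C3-C7 break, which opens the ring. C5-C1 rises to a double bond, and so does C2-C3. C1-C2 drops to a single bond. C7-O6 rises to a triple bond.

The changed group stands directly on C1, an atom whose bonds change, on both sides of the arrow. On the left, C1 is a carbon of the ring double bond, two bonds from C7. On the right, C1 is an inner carbon of the diene, bonded to C5 and C2. In the bromo member, the bromine is bonded directly to C1. In the 3-nitrophenyl member, one carbon of the benzene ring is bonded to C1, and the nitro group stands further off on that ring, in the meta position.

The level B3LYP-D3(BJ)/def2-SVP and electronic energy are common to the four reaction energies; which member has the lower, that is the more negative, reaction energy is said only for differences above 1.0 kcal/mol; for both members the reaction energy is taken between the separate, relaxed molecules of the two sides, right-hand side less left-hand side; the structures of reactants and products were optimised once, in the gas phase, and both media use them.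

The reaction energies in the gas phase are 32.1 kcal/mol (the 3-nitrophenyl member) and 29.9 kcal/mol (the bromo member), so that the bromo member lies 2.2 kcal/mol lower.

In a conductor-like polarizable continuum model of acetonitrile the 3-nitrophenyl member shows a reaction energy of 34.9 kcal/mol, the bromo member one of 32.7 kcal/mol; the difference comes to 2.2 kcal/mol, and the lower value belongs to the bromo member.

Run the bromo member's reaction forwards and the 3-nitrophenyl member's backwards, on paper: the energy of that exchange is the bromo member's reaction energy less the 3-nitrophenyl member's.

Between the gas phase and the conductor-like model of acetonitrile the shifts in reaction energy are +2.8 kcal/mol for the 3-nitrophenyl member, +2.8 kcal/mol for the bromo member: the difference stays at -2.2 kcal/mol, the same to the tenth.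

For this class the count runs over 320 pairs, which draw on 264 reactions: by size, reaction energies shift by 2.3 kcal/mol in the median and differences change by 0.4 kcal/mol; eight in ten differences change by no more than 0.9 kcal/mol; 192 pairs can be ranked in the gas phase, and in the conductor-like model of acetonitrile the ranking is unchanged in 175, reversed in none and lost, as too close, in 17; that count includes this pair.

If a further pair from the class is to be judged, take the difference as it stands in the gas phase and use that value in the conductor-like model of acetonitrile: eight pairs out of ten stay within 0.9 kcal/mol; the ranking is kept in 175 of 192 ranked pairs; one reaction energy alone shifts by 2.3 kcal/mol in the median, at least double the 0.4 kcal/mol of a difference; agreement between the two settings is counted; the accuracy of the continuum model is a separate matter.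

The rule holds exactly here: the difference is the same to the tenth at both settings; in the gas phase as in the conductor-like model of acetonitrile, the lower reaction energy belongs to the bromo member.

How often such an estimate holds was counted on some computed cases of the class; for further cases it may hold less often.

On the same geometries the more reliable ωB97M-V/def2-TZVP gives gas-phase reaction energies of +25.6 kcal/mol for the 3-nitrophenyl member and +24.4 kcal/mol for the bromo member.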